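Only the drawing is certain at the outset: `COC(=O)[c:5]1o[cH:7][cH:1][cH:4]1.COCC[CH:9]=[O:3]>>COCC[C@H:9]1[C@H:7]2O[C@:5](C(=O)OC)([CH:4]=[CH:1]2)[O:3]1`. C5 carries the ester group and stands next to the furan oxygen. C7 stands on the other side of that oxygen and carries a hydrogen. C9 is the aldehyde carbon, bearing a chain that ends in a methoxy group, and O3 is its carbonyl oxygen.

What has to change? Two bonds form, C7-C9 and C5-O3. C9-O3, C7-C1 and C4-C5 each drop to a single bond, and C1-C4 rises to a double bond. The step drawn here, read from left to right, is a hetero-Diels-Alder reaction of a diene with a heterodienophile.

What might all that cost? The forecaster reasoned that the furan ring would have to give up its ring stabilisation. It reasoned that a carbonyl pi bond would be a strong bond to trade for a sigma bond. The forecaster thought the ester group on C5 would work against the reaction. The forecaster judged the aldehyde to be weakly activated. The forecaster concluded that these costs would all weigh on the barrier. For the product, it thought the new centre at C5 would recover some stabilisation. The forecaster reasoned that the two new sigma bonds would outweigh the losses. It expected the product to lie below the separated molecules in electronic energy.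

What must be fixed before any number is trusted? Here the level is ωB97M-V/def2-TZVP//B3LYP-D3(BJ)/def2-SVP in the gas phase, energies are told in electronic energy and a barrier is measured from the separated molecules, save where something else is named. How high is the saddle point, then? The calculation finds a 26.3 kcal/mol barrier in electronic energy above the separated molecules at ωB97M-V/def2-TZVP//B3LYP-D3(BJ)/def2-SVP in the gas phase. Concerning that height, the blind forecast of 31.0 kcal/mol for the barrier in electronic energy above the separated molecules at ωB97M-V/def2-TZVP//B3LYP-D3(BJ)/def2-SVP in the gas phase proved 4.7 kcal/mol too high.

Is that the whole story of the barrier? Vibrations come next, and here stands a 28.4 kcal/mol barrier in electronic energy with zero-point energy above the separated molecules at ωB97M-V/def2-TZVP//B3LYP-D3(BJ)/def2-SVP in the gas phase. And with thermal terms? The saddle point sits at a 27.3 kcal/mol barrier in enthalpy above the separated molecules at ωB97M-V/def2-TZVP//B3LYP-D3(BJ)/def2-SVP in the gas phase. What of free energy? The harmonic treatment reaches a 43.0 kcal/mol barrier in free energy (harmonic, 1 atm) above the separated molecules at ωB97M-V/def2-TZVP//B3LYP-D3(BJ)/def2-SVP in the gas phase.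

Can soft vibrations be trusted as harmonic? The treatment after Grimme places each vibration's entropy between that of a harmonic oscillator and that of a free rotor, the softer the vibration the closer to the rotor, while zero-point energy and enthalpy stay harmonic. Applied here, it yields a 43.4 kcal/mol barrier in free energy (low modes after Grimme, 1 atm) above the separated molecules at ωB97M-V/def2-TZVP//B3LYP-D3(BJ)/def2-SVP in the gas phase.

Does the standard state count? The harmonic figure then stands at a 41.1 kcal/mol barrier in free energy (harmonic, 1 M) above the separated molecules at ωB97M-V/def2-TZVP//B3LYP-D3(BJ)/def2-SVP in the gas phase. Its partner comes to a 41.5 kcal/mol barrier in free energy (low modes after Grimme, 1 M) above the separated molecules at ωB97M-V/def2-TZVP//B3LYP-D3(BJ)/def2-SVP in the gas phase.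

Where does the step lead? The separated species give a reaction energy that comes to 5.1 kcal/mol in electronic energy between the separate, relaxed molecules of the two sides at ωB97M-V/def2-TZVP//B3LYP-D3(BJ)/def2-SVP in the gas phase. The blind forecast of -3.0 kcal/mol for the reaction energy in electronic energy between the separate, relaxed molecules of the two sides at ωB97M-V/def2-TZVP//B3LYP-D3(BJ)/def2-SVP in the gas phase proved 8.1 kcal/mol too low. The path itself has a reaction energy that comes to 10.2 kcal/mol in electronic energy between the minima at the two ends of the path at ωB97M-V/def2-TZVP//B3LYP-D3(BJ)/def2-SVP in the gas phase. The geometry level gives a reaction energy that comes to 17.8 kcal/mol in electronic energy between the minima at the two ends of the path at B3LYP-D3(BJ)/def2-SVP in the gas phase.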